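Each of the three nitrogens in the azimine carries a methyl group, and the alkyne has a thiophene ring on one carbon and a lone hydrogen on the other: `C/[N:3]=[N+:5](\C)[N-:4]C.c1csc([C:7]#[CH:2])c1>>C[N:3]1[N:5](C)[N:4](C)[C:7](c2cccs2)=[CH:2]1`. The step drawn here, read from left to right, is a 1,3-dipolar cycloaddition of an azimine to an alkyne. On the left, `C/[N:3]=[N+:5](\C)[N-:4]C` is an open chain of three nitrogens with N5 in the middle. N3 is joined to N5 by a double bond, N5 bears the formal positive charge and N4 the formal negative charge. The other partner, `[CH:2]#[C:7]c1cccs1`, has its triple bond between C7 and C2. C7 is attached to the ring carbon next to sulfur, and C2 is the end of the alkyne, the carbon with the hydrogen. On the right, `C[N:3]1[CH:2]=[C:7](c2cccs2)[N:4](C)[N:5]1C` is a five-membered ring built from N3, N5, N4, C7 and C2, and it is drawn with no formal charges. Two bonds are new. N3-C2 forms between the end of the chain and the hydrogen-bearing carbon. N4-C7 forms between the formally negative nitrogen and the carbon that holds the thiophene. No drawn bond is lost outright. N3-N5 drops to a single bond. C2-C7 is a triple bond on the left and a double bond on the right, the one double bond in the product ring. Both levels are run on one set of geometries, from B3LYP-D3(BJ)/def2-SVP; a reaction energy is the difference between the separate, relaxed molecules of the two sides; all energies are electronic energies in the gas phase. From B3LYP/def2-SVP to B3LYP-D3(BJ)/def2-SVP this step's reaction energy goes from -46.8 kcal/mol to -55.2 kcal/mol, a shift of -8.4 kcal/mol. Within the class, over 413 counted steps, the median shift is -8.1 kcal/mol and eight of ten fall between -9.8 kcal/mol and -6.8 kcal/mol; this step is among those counted and lies inside that span. For a further step in this class, the class's rule gives that step's reaction energy at B3LYP-D3(BJ)/def2-SVP as the one at B3LYP/def2-SVP less 8.1 kcal/mol, usually to within 1.7 kcal/mol, as far as that span reaches from the median; the margin is on the shift between the two levels alone, not on how accurate either level is. Worked on this step, -46.8 kcal/mol less 8.1 kcal/mol makes -54.9 kcal/mol; the calculation at B3LYP-D3(BJ)/def2-SVP has -55.2 kcal/mol; the two values lie 0.3 kcal/mol apart, inside the margin.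

How often such an estimate holds was counted on some computed cases of the class; for further cases it may hold less often.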